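If I swap the aryl group on the imine nitrogen for another one, what happens to the barrier and to the transition state?

Good question, and we can take it slowly, starting from the drawing. Here is the reaction of the 3,5-difluorophenyl member: `[BH3-:6][NH3+:2].Fc1cc(F)cc([N:1]=[CH2:9])c1>>[BH2:6][NH2:2].Fc1cc(F)cc([NH:1][CH3:9])c1`. The other member has the imine `C=Nc1ccc(C(=O)OC)cc1`, and the partner `[BH3-][NH3+]` stands in both reactions.

Read the labels. H2 leaves N2 and ends on N1, and H6 leaves B6 and ends on C9. H2-N1 and H6-C9 form, H2-N2 and B6-H6 break, and C9-N1 drops to a single bond. The varied group is attached directly to N1, an atom that gains a bond, and C9 is the neighbour of N1. One ring carries two fluorine atoms, the other one ester group para to N1.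

That gives us four questions. Does the new group touch the barrier? Does it touch H2-N1, the bond forming at its own atom? Does it reach H6-C9, one atom away, or the bonds breaking in the partner? And does the end of the step shift?

Take the barrier now. For all the energies here, what follows is electronic energy at ωB97M-V/def2-TZVP on geometries from B3LYP-D3(BJ)/def2-SVP in the gas phase wherever nothing else is named, with each barrier counted from the separated molecules. On the barrier itself, going from the 3,5-difluorophenyl member to the 4-(methoxycarbonyl)phenyl member raises the barrier in electronic energy above the separated molecules at ωB97M-V/def2-TZVP//B3LYP-D3(BJ)/def2-SVP in the gas phase by 1.6 kcal/mol, from 7.2 kcal/mol to 8.8 kcal/mol.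

Now look at the two saddle points, bond by bond. For any talk of how far a bond has come, the bond orders are of Wiberg's kind, in the IAO basis, at B3LYP-D3(BJ)/def2-SVP. The optimised structure of one member has lengths of 1.49 Å for H2-N1 and 1.40 Å for H6-C9 and 1.15 Å for H2-N2 and 1.38 Å for B6-H6 at the transition state of the 3,5-difluorophenyl member. Its partner in the comparison has lengths of 1.48 Å for H2-N1 and 1.45 Å for H6-C9 and 1.15 Å for H2-N2 and 1.36 Å for B6-H6 at the transition state of the 4-(methoxycarbonyl)phenyl member.

Set these side by side, beginning at N1 and moving out to the bonds that break. The two members are about the same in the H2-N1 distance, the H2-N2 distance, the B6-H6 distance, the mean share of their change in bond order that the four forming and breaking bonds have made and the synchronicity, all at the transition state.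

Now H6-C9, at the neighbour of N1. H6-C9 at the transition state of the 3,5-difluorophenyl member, 1.40 Å, is shorter than that bond at the transition state of the 4-(methoxycarbonyl)phenyl member, 1.45 Å.

And how do the bonds stand within each structure? H6-C9 is further along than H2-N1 at the transition state of the 3,5-difluorophenyl member, and B6-H6 and H6-C9 are about equally far along at the transition state of the 3,5-difluorophenyl member. At the transition state of the 4-(methoxycarbonyl)phenyl member, H6-C9 is further along than H2-N1, and B6-H6 and H6-C9 are about equally far along at the transition state of the 4-(methoxycarbonyl)phenyl member.

Where on the path do these saddle points stand? The transition state is early in both members.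

Then the end of the step, with the aminoborane and the amine as separate products. The reaction energy in electronic energy between the separate, relaxed molecules of the two sides at ωB97M-V/def2-TZVP//B3LYP-D3(BJ)/def2-SVP in the gas phase for the 3,5-difluorophenyl member, -36.4 kcal/mol, and that for the 4-(methoxycarbonyl)phenyl member, -36.3 kcal/mol, are about the same.

Now one last look at the barriers: the barrier in electronic energy above the separated molecules at B3LYP-D3(BJ)/def2-SVP in the gas phase for the 3,5-difluorophenyl member, -0.5 kcal/mol, and that for the 4-(methoxycarbonyl)phenyl member, 0.1 kcal/mol, are about the same.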